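Asked is how high the barrier of this step stands, and what number each kind of energy assigns to it: `Clc1ccc([CH:6]=[N+:8]=[N-:4])cc1.COC[C:3]#[CH:9]>>COC[C:3]1=[CH:9][N:4]=[N:8][C@H:6]1c1ccc(Cl)cc1`.

C6 is the carbon end of the diazo group and carries one hydrogen and the para-chlorophenyl ring. N8 stands in the middle of that group and N4 at its far end. C3 is the inner carbon of the triple bond and carries the methoxymethyl group, while its partner C9 carries one hydrogen. Bonds C6-C3 and N4-C9 form, and a ring of five atoms closes through C6, C3, C9, N4 and N8. C6-N8 drops to a single bond, and C3-C9 is drawn double in the product.

The step drawn here, read from left to right, is a 1,3-dipolar cycloaddition of a diazo compound to an alkyne.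

The forecaster reasoned that conjugation with the aryl group would steady the diazo compound and would raise the barrier. The chlorine should slightly weaken the nucleophilicity of C6, and the methoxymethyl group should give the alkyne little activation. The forecaster expected a further cost from joining the aryl-bearing carbon to the methoxymethyl-bearing one. For the overall energy change, the forecaster expected a strong release from trading two pi bonds for two sigma bonds. It reasoned that losing the stabilisation of the diazo group would trim that release somewhat.

The level is ωB97M-V/def2-TZVP//B3LYP-D3(BJ)/def2-SVP in the gas phase, the energies are given in electronic energy and a barrier is counted from the separated molecules, unless something else is named.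

The calculation gives a 13.0 kcal/mol barrier in electronic energy above the separated molecules at ωB97M-V/def2-TZVP//B3LYP-D3(BJ)/def2-SVP in the gas phase. The blind forecast of 19.0 kcal/mol for the barrier in electronic energy above the separated molecules at ωB97M-V/def2-TZVP//B3LYP-D3(BJ)/def2-SVP in the gas phase came out 6.0 kcal/mol too high.

Zero-point energy is the vibrational energy that a molecule keeps even at absolute zero. Once it is counted, the step shows a 14.1 kcal/mol barrier in electronic energy with zero-point energy above the separated molecules at ωB97M-V/def2-TZVP//B3LYP-D3(BJ)/def2-SVP in the gas phase.

Enthalpy comes next, with a 13.6 kcal/mol barrier in enthalpy above the separated molecules at ωB97M-V/def2-TZVP//B3LYP-D3(BJ)/def2-SVP in the gas phase. Going from electronic energy to enthalpy at B3LYP-D3(BJ)/def2-SVP in the gas phase moves the barrier, counted from the separated molecules, by 0.6 kcal/mol: the two values count as about the same.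

The step to free energy is the decisive one for the number quoted: going from electronic energy to free energy (harmonic, 1 atm) at B3LYP-D3(BJ)/def2-SVP in the gas phase raises the barrier, counted from the separated molecules, by 14.0 kcal/mol. The saddle point then stands at a 27.0 kcal/mol barrier in free energy (harmonic, 1 atm) above the separated molecules at ωB97M-V/def2-TZVP//B3LYP-D3(BJ)/def2-SVP in the gas phase. Treating the low modes after Grimme brings a 28.0 kcal/mol barrier in free energy (low modes after Grimme, 1 atm) above the separated molecules at ωB97M-V/def2-TZVP//B3LYP-D3(BJ)/def2-SVP in the gas phase.

The standard state is the last choice. The harmonic treatment then gives a 25.1 kcal/mol barrier in free energy (harmonic, 1 M) above the separated molecules at ωB97M-V/def2-TZVP//B3LYP-D3(BJ)/def2-SVP in the gas phase. The Grimme treatment gives a 26.1 kcal/mol barrier in free energy (low modes after Grimme, 1 M) above the separated molecules at ωB97M-V/def2-TZVP//B3LYP-D3(BJ)/def2-SVP in the gas phase.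

The path ends with a reaction energy that comes to -43.8 kcal/mol in electronic energy between the minima at the two ends of the path at B3LYP-D3(BJ)/def2-SVP in the gas phase. The same two minima also give a reaction energy that comes to -49.1 kcal/mol in electronic energy between the minima at the two ends of the path at ωB97M-V/def2-TZVP//B3LYP-D3(BJ)/def2-SVP in the gas phase. The separate molecules give a reaction energy that comes to -54.8 kcal/mol in electronic energy between the separate, relaxed molecules of the two sides at ωB97M-V/def2-TZVP//B3LYP-D3(BJ)/def2-SVP in the gas phase. The blind forecast of -42.0 kcal/mol for the reaction energy in electronic energy between the separate, relaxed molecules of the two sides at ωB97M-V/def2-TZVP//B3LYP-D3(BJ)/def2-SVP in the gas phase came out 12.8 kcal/mol too high.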